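At the reactant end of the path no bond has started to change yet, and the molecule is the open chain on the left of the reaction as drawn: `F[C:3](=[CH2:1])[N-:7][N+:4]#[C:2]c1ccccc1>>F[C:3]1=[N:7][N:4]=[C:2](c2ccccc2)[CH2:1]1`.

The step drawn here, read from left to right, is a 1,5-electrocyclisation of an N-vinyl nitrile imine.

What does that chain consist of? Reading along `F[C:3](=[CH2:1])[N-:7][N+:4]#[C:2]c1ccccc1`, five atoms run from one end to the other: C1, C3, N7, N4 and C2. C1 is a methylene end, joined by a double bond to C3. C3 is joined by a single bond to N7, which carries a formal negative charge. N7 is joined by a single bond to N4, which carries a formal positive charge. N4 is joined by a triple bond to C2.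

Which groups sit on these atoms? C3 bears the fluorine atom, and so the fluorine stands on the inner carbon of the double bond, next to N7. C2 bears the phenyl group, at the other end of the chain. C1 bears two hydrogens. N7 and N4 bear no substituent.

What stands at the product end? There `F[C:3]1=[N:7][N:4]=[C:2](c2ccccc2)[CH2:1]1` is a ring of five atoms, made up of the same five atoms: going round, C1, C3, N7, N4, C2 and back to C1. The fluorine atom stays on C3 and the phenyl group stays on C2. C1 is now a methylene group between the two ring carbons. The ring holds two double bonds, one between C3 and N7 and one between C2 and N4. The product carries no formal charge.

Which atoms take on a new neighbour? C1 and C2 do, and no other atom. C1 starts with C3 and two hydrogens as its neighbours and ends with C2 as well. C2 starts with N4 and the phenyl group and ends with C1 as well. C3 keeps its three neighbours.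

Which bonds change? C2-C1 forms, and this new bond closes the ring. N7-C3 rises to a double bond. C2-N4 drops to a double bond. C3-C1 drops to a single bond. No bond breaks outright: the atoms of those last two pairs remain joined. The nitrogen-nitrogen bond is drawn single on both sides.

Energies are electronic, at B3LYP-D3(BJ)/def2-SVP in the gas phase, counted from the minimum at the reactant end of the path; how far a bond has come means the share made of its change in Wiberg bond order between the path's two ends.

17.9 kcal/mol is the barrier, -37.3 kcal/mol the reaction energy.

At the saddle point C2-C1 measures 2.41 Å (bond order 0.32).

There the forming bond has come 27% of its way; in its class, 104 steps computed alike, the median is 26% and eight of ten lie between 25% and 28%: this step lies at the upper edge of that span, within a point of its end.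

Of these steps the half with a reaction energy of -39.9 kcal/mol or under has its saddle points at a median of 26%, the other half at 27%: within a point of each other: in this class the two halves do not part; this step is of the less downhill half.

Its class beside two others computed alike, in the order of their median reaction energies; each gives that median and the median of how far the bonds have come at the saddle points: this step's class, 104 steps: -39.9 kcal/mol, 26%; an uncatalysed four-centre hydrosilylation of an imine, 44 steps: -28.9 kcal/mol, 46%; a 1,3-shift of a silyl group from carbon to oxygen, 136 steps: -7.9 kcal/mol, 54%.

Eight of ten or more of the steps of this step's class keep within 2 points of its median; allow for as much on a next step of the class. With the geometries unchanged, a better level, ωB97M-V/def2-TZVP, gives this step a reaction energy of -48.0 kcal/mol. At ωB97M-V/def2-TZVP the median reaction energy for this step's class would be about -51 kcal/mol in place of -39.9 kcal/mol.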